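`CC(C)(C)OC(=O)[C:6]([S:1][CH2:2][CH:3]=[CH2:9])=[CH2:7]`

Start with what you can read off the drawing. C6 carries the tert-butyl ester group and S1, and a double bond ties it to the methylene end C7. S1 also holds an allyl group: C2 is joined to C3, and C3 is double-bonded to the terminal C9. The step as drawn is `CC(C)(C)OC(=O)[C:6]([S:1][CH2:2][CH:3]=[CH2:9])=[CH2:7]>>CC(C)(C)OC(=O)[C:6](=[S:1])[CH2:7][CH2:9][CH:3]=[CH2:2]`. As drawn, from left to right, this step is a Claisen-type [3,3]-sigmatropic rearrangement of an allyl vinyl or allyl aryl ether, sulfide or amine.

Which bonds change? C7-C9 forms and S1-C2 breaks. C6-S1 and C2-C3 each rise to a double bond, while C7-C6 and C3-C9 each drop to a single bond. In the transition state the reacting atoms form a ring of six atoms, in a chair.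

What would you expect from these structures alone? The forecaster reasoned that the long and weak S1-C2 bond should cost little to stretch. It reasoned that the ester on C6 should bring the barrier under that of the bare allyl vinyl sulfide. And the far end of the path? It expected the new C6-S1 pi bond to be weak. It thought the ester conjugation would stay roughly the same on both sides. It expected a mildly downhill step from trading a carbon-sulfur sigma bond and a carbon-carbon pi bond for a carbon-carbon sigma bond and a carbon-sulfur pi bond.

Now fix the convention: energies are given in electronic energy at ωB97M-V/def2-TZVP//B3LYP-D3(BJ)/def2-SVP in the gas phase and a barrier is counted from the reactant at its lowest located minimum, unless something else is named. So how high is the saddle point? The calculation gives a barrier of 23.8 kcal/mol at ωB97M-V/def2-TZVP//B3LYP-D3(BJ)/def2-SVP in the gas phase, in electronic energy, above the reactant at its lowest located minimum. The blind forecast of 27.0 kcal/mol for the barrier in electronic energy above the reactant at its lowest located minimum at ωB97M-V/def2-TZVP//B3LYP-D3(BJ)/def2-SVP in the gas phase turned out 3.2 kcal/mol too high.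

But which number do you mean when you say "the barrier"? Take in the zero-point energy and you have a barrier of 23.6 kcal/mol at ωB97M-V/def2-TZVP//B3LYP-D3(BJ)/def2-SVP in the gas phase, in electronic energy with zero-point energy, above the reactant at its lowest located minimum.

The enthalpy of activation is the enthalpy of the transition state minus that of the reactant: electronic energy plus zero-point energy and thermal energy. Next comes a barrier of 23.0 kcal/mol at ωB97M-V/def2-TZVP//B3LYP-D3(BJ)/def2-SVP in the gas phase, in enthalpy, above the reactant at its lowest located minimum.

What about free energy? With harmonic modes the step shows a barrier of 24.2 kcal/mol at ωB97M-V/def2-TZVP//B3LYP-D3(BJ)/def2-SVP in the gas phase, in free energy (harmonic, 1 atm), above the reactant at its lowest located minimum. Moving the standard state brings a barrier of 24.2 kcal/mol at ωB97M-V/def2-TZVP//B3LYP-D3(BJ)/def2-SVP in the gas phase, in free energy (harmonic, 1 M), above the reactant at its lowest located minimum. Treat the low modes after Grimme and you reach a barrier of 24.1 kcal/mol at ωB97M-V/def2-TZVP//B3LYP-D3(BJ)/def2-SVP in the gas phase, in free energy (low modes after Grimme, 1 atm), above the reactant at its lowest located minimum. That treatment in the other standard state gives a barrier of 24.1 kcal/mol at ωB97M-V/def2-TZVP//B3LYP-D3(BJ)/def2-SVP in the gas phase, in free energy (low modes after Grimme, 1 M), above the reactant at its lowest located minimum.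

Where does the step lead? The path shows a 0.5 kcal/mol reaction energy at ωB97M-V/def2-TZVP//B3LYP-D3(BJ)/def2-SVP in the gas phase, in electronic energy, between the minima at the two ends of the path. It also has a -1.5 kcal/mol reaction energy at B3LYP-D3(BJ)/def2-SVP in the gas phase, in electronic energy, between the minima at the two ends of the path. The step likewise has a -0.3 kcal/mol reaction energy at ωB97M-V/def2-TZVP//B3LYP-D3(BJ)/def2-SVP in the gas phase, in electronic energy, between the reactant and the product, each at its lowest located minimum. The blind forecast of -8.0 kcal/mol for the reaction energy in electronic energy between the reactant and the product, each at its lowest located minimum at ωB97M-V/def2-TZVP//B3LYP-D3(BJ)/def2-SVP in the gas phase turned out 7.7 kcal/mol too low.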